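Which bonds have to be broken and made in the step `C[C:1]1=[C:8](c2ncco2)[N:9](C)[C:2](=[O:6])[C:4]1=O>>C[C:1](/[C:8](c1ncco1)=[N:9]/C)=[C:4]=O.[C-:2]#[O+:6]`, and what stands on each side of it? The step drawn here, read from left to right, is a loss of carbon monoxide from a pyrrole-2,3-dione to an imidoylketene. Two bonds have to break, N9-C2 and C2-C4; every bond on the right joins atoms already bonded on the left. The left side is one molecule, `C[C:1]1=[C:8](c2ncco2)[N:9](C)[C:2](=[O:6])[C:4]1=O`, a five-membered ring of four carbons and one nitrogen. C2 is a ring carbonyl carbon, double-bonded to O6, and C4 is the carbonyl carbon next to it, with its own oxygen. C1 carries a methyl group and C8 carries an oxazole ring, attached through the carbon between that ring's nitrogen and oxygen; a second methyl group stands on N9. The right side is two molecules. One is the open-chain imidoylketene `C/[N:9]=[C:8](/[C:1](C)=[C:4]=O)c1ncco1`, made of every atom of the reactant but C2 and O6. The other is carbon monoxide, `[C-:2]#[O+:6]`, made of C2 and O6. In the imidoylketene, N9-C8 rises to a double bond, the imine unit, and C1-C8 drops to a single bond. C4-C1 rises to a double bond, the carbon-carbon half of the ketene unit. In carbon monoxide, C2-O6 rises to a triple bond, drawn with a formal negative charge on C2 and a formal positive charge on O6. Throughout this class one molecule becomes two; everything here is at B3LYP-D3(BJ)/def2-SVP in the gas phase, the geometries and harmonic frequencies too; a reaction energy here is the product side's energy less the reactant side's, taken between the separate, relaxed molecules of the two sides. The correction of this step is -4.7 kcal/mol: its reaction energy is 44.0 kcal/mol in electronic energy and 39.3 kcal/mol with zero-point energy. Every vibration keeps some energy even at absolute zero, its zero-point energy; two molecules made from one have fewer vibrations together than the one had. Class aside, over 8,144 computed steps in which one molecule becomes two, none larger than 24 non-hydrogen atoms, the corrections centre on a median of -3.8 kcal/mol, with four in five between -5.0 kcal/mol and -2.4 kcal/mol; for any such step of a class not counted here: take 3.8 kcal/mol off its electronic reaction energy; margin 1.4 kcal/mol. Among 226 counted steps of this class the median correction is -4.8 kcal/mol; -5.1 kcal/mol to -4.6 kcal/mol holds four in five; this step lies inside that range. The finer rule puts the reaction energy with zero-point energy of a further step of the class at its electronic reaction energy less 4.8 kcal/mol, margin 0.3 kcal/mol, as far as that range reaches from the median; the two margins come from how far the corrections scatter; the error of the level itself is in neither. The coarser rule, worked on this step, gives 40.2 kcal/mol where the calculation has 39.3 kcal/mol: 0.9 kcal/mol apart, inside the coarser rule's margin of 1.4 kcal/mol. The class's rule on this step: 44.0 kcal/mol less 4.8 kcal/mol gives 39.2 kcal/mol, 0.1 kcal/mol from the computed 39.3 kcal/mol, inside the class's margin of 0.3 kcal/mol; on this step the class's rule is the closer of the two. With the geometries unchanged, a better level, ωB97M-V/def2-TZVP, gives this step an electronic reaction energy of +33.0 kcal/mol.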